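`FC(F)(F)[C:1](=[CH2:6])[N-:2][N+:8]#[C:9]c1ccccc1Cl`

The bond I have to make is C9-C6, and I read it off the reaction as drawn: `FC(F)(F)[C:1](=[CH2:6])[N-:2][N+:8]#[C:9]c1ccccc1Cl>>FC(F)(F)[C:1]1=[N:2][N:8]=[C:9](c2ccccc2Cl)[CH2:6]1`. Nothing is drawn as breaking outright, so I turn to the bonds whose drawn order changes. C1-C6 drops to a single bond. N2-C1 rises to a double bond. C9-N8 is triple on the left and double on the right. Now the ends of the new bond. C9 carries the chlorophenyl group. C6 is the methylene end, attached to C1, and C1 bears the trifluoromethyl group. The chain closes to a ring of five atoms: C1, N2, N8, C9 and C6. As drawn, from left to right, this step is a 1,5-electrocyclisation of an N-vinyl nitrile imine.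

Two things are open. How high is the barrier to closing this ring? How far does that number differ from level to level?

I settle the ground rules now. The level is B3LYP-D3(BJ)/def2-SVP in the gas phase, the energies are given in electronic energy and a barrier is counted from the reactant at its lowest located minimum, unless something else is named. The saddle point and the minima on both sides were optimised at B3LYP-D3(BJ)/def2-SVP, and every other level I use is a single point on those structures. For closing the ring, the calculation finds a barrier that comes to 21.4 kcal/mol in electronic energy above the reactant at its lowest located minimum at B3LYP-D3(BJ)/def2-SVP in the gas phase. The step from left to right carries a -34.8 kcal/mol reaction energy in electronic energy between the reactant and the product, each at its lowest located minimum at B3LYP-D3(BJ)/def2-SVP in the gas phase.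

Now the other levels, one at a time. I begin with B3LYP/6-31G(d). On the optimised structures, this single point gives a barrier that comes to 19.8 kcal/mol in electronic energy above the reactant at its lowest located minimum at B3LYP/6-31G(d)//B3LYP-D3(BJ)/def2-SVP in the gas phase. Going from B3LYP-D3(BJ)/def2-SVP to B3LYP/6-31G(d)//B3LYP-D3(BJ)/def2-SVP, in electronic energy in the gas phase, lowers the barrier, counted from the reactant at its lowest located minimum, by 1.6 kcal/mol. For the step as a whole, I write down a -37.5 kcal/mol reaction energy in electronic energy between the reactant and the product, each at its lowest located minimum at B3LYP/6-31G(d)//B3LYP-D3(BJ)/def2-SVP in the gas phase.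

Then I take M06-2X/def2-TZVP. The single point on those structures comes out with a barrier that comes to 22.6 kcal/mol in electronic energy above the reactant at its lowest located minimum at M06-2X/def2-TZVP//B3LYP-D3(BJ)/def2-SVP in the gas phase. Going from B3LYP-D3(BJ)/def2-SVP to M06-2X/def2-TZVP//B3LYP-D3(BJ)/def2-SVP, in electronic energy in the gas phase, raises the barrier, counted from the reactant at its lowest located minimum, by 1.2 kcal/mol. For the whole step, I note a -39.0 kcal/mol reaction energy in electronic energy between the reactant and the product, each at its lowest located minimum at M06-2X/def2-TZVP//B3LYP-D3(BJ)/def2-SVP in the gas phase.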